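The alkene `FC(F)(F)[C:8]1=[CH:9]CCC1` is a five-membered ring with one double bond. That double bond joins C8, which bears a trifluoromethyl group, to C9, which bears a hydrogen. The partner of the methyl member is `[CH2-:7][N+:3]#[C:4]C`: a methyl group on C4, then N3, then the methylene end C7. The partner of the hydrogen member is `[CH:4]#[N+:3][CH2-:7]`, with a hydrogen in that place on C4 and the rest drawn alike.

What happens to these molecules? Written out with labels, the methyl reaction is `C[C:4]#[N+:3][CH2-:7].FC(F)(F)[C:8]1=[CH:9]CCC1>>C[C:4]1=[N:3][CH2:7][C@@:8]2(C(F)(F)F)CCC[C@@H:9]12`. C4-C9 forms and C7-C8 forms, and the two partners join at both ends. The product holds a new five-membered ring fused to the old one.

Where does the change sit? One group differs, and it stands on C4, an atom that gains a bond in the step.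

What might that group do? The forecaster reasoned that the methyl group would give the partner some electron density. That should help a little in the reaction with the alkene. It also reasoned that the methyl group would stabilise the partner that bears it and lower the starting point relative to the transition structure. It expected further interference at C4 from the ring hydrogens and from the trifluoromethyl group on C8. The forecaster concluded that these effects would outweigh the electronic benefit and that the hydrogen member should have the lower barrier. It also named a figure for the gap that should separate the two members.

Unless something else is named, an energy here is an electronic energy at ωB97M-V/def2-TZVP on geometries from B3LYP-D3(BJ)/def2-SVP in the gas phase and a barrier is counted from the separated molecules. On the two barriers themselves, the blind forecast that the hydrogen member would have the lower barrier does not hold: the barrier in electronic energy above the separated molecules at ωB97M-V/def2-TZVP//B3LYP-D3(BJ)/def2-SVP in the gas phase for the hydrogen member, 4.5 kcal/mol, is higher than that for the methyl member, 2.8 kcal/mol. The blind forecast of 1.5 kcal/mol for the gap by which the hydrogen member would lie below the other, both barriers taken in electronic energy above the separated molecules at ωB97M-V/def2-TZVP//B3LYP-D3(BJ)/def2-SVP in the gas phase, came out 3.2 kcal/mol too large. Read from one member to the other, the barrier in electronic energy above the separated molecules at ωB97M-V/def2-TZVP//B3LYP-D3(BJ)/def2-SVP in the gas phase of the methyl member lies 1.7 kcal/mol below that of the hydrogen member.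

What do the two saddle points look like? For what comes now, the charges are IAO charges and the bond orders are of Wiberg's kind, in the IAO basis, at B3LYP-D3(BJ)/def2-SVP. The transition state is early in both members.

The methyl group stands on C4. The bond to ask about is therefore the one that C4 forms. For this bond, C4-C9 at the transition state of the hydrogen member, 2.37 Å, is shorter than that bond at the transition state of the methyl member, 2.41 Å. At the other end of the partner lies C7-C8, and here C7-C8 at the transition state of the hydrogen member, 2.55 Å, is shorter than that bond at the transition state of the methyl member, 2.62 Å. Within each member, C7-C8 at the transition state of the hydrogen member, 2.55 Å, is longer than C4-C9, 2.37 Å. In the other, C7-C8 at the transition state of the methyl member, 2.62 Å, is longer than C4-C9, 2.41 Å.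

What sits on the reacting atoms? At the atom that carries the group, the charge on C4 at the transition state of the hydrogen member, -0.11 e, is more negative than that at the transition state of the methyl member, 0.05 e. The methylene end has a charge of -0.23 e on C7 at the transition state of the hydrogen member, beside a charge of -0.25 e on C7 at the transition state of the methyl member. At the alkene, the two members are about the same in the charge on C9 and the charge on C8, all at the transition state.

Where does the step end? For the finished ring system, the reaction energy in electronic energy between the separate, relaxed molecules of the two sides at ωB97M-V/def2-TZVP//B3LYP-D3(BJ)/def2-SVP in the gas phase for the methyl member, -82.0 kcal/mol, is lower than that for the hydrogen member, -79.8 kcal/mol. Beside the first pair of barriers stands a second: the barrier in electronic energy above the separated molecules at B3LYP-D3(BJ)/def2-SVP in the gas phase for the methyl member, -0.7 kcal/mol, is lower than that for the hydrogen member, 1.2 kcal/mol.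

Which distance at the transition state goes with the barrier in this pair?

In this pair the lower barrier in electronic energy above the separated molecules at ωB97M-V/def2-TZVP//B3LYP-D3(BJ)/def2-SVP in the gas phase goes with the longer C7-C8 distance at the transition state.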